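What does this step do to its atoms, and how far can its barrier be carried over to a next step of the same kind?

Begin with the drawing and the groups on and beside its reacting atoms: `C[C:7](=[CH2:5])[CH-:2][N+:8](c1ccc([N+](=O)[O-])cc1)=[CH2:4]>>C[C:7]1=[CH:2][N:8](c2ccc([N+](=O)[O-])cc2)[CH2:4][CH2:5]1`.

As drawn, from left to right, this step is a 1,5-electrocyclisation of a C-vinyl azomethine ylide.

N8 carries the formal positive charge and has three neighbours: C2, C4 and an aryl ring with a nitro group para to N8. C4 is a bare methylene end, double-bonded to N8. C2, the other carbon on N8, carries the formal negative charge and one hydrogen. Next to C2 stands C7, which bears a methyl group and is double-bonded to C5, a second bare methylene end. The open chain runs C4, N8, C2, C7, C5, and neither of its two ends carries a substituent; the methyl group stands one atom in from C5, and the aryl ring stands one atom in from C4.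

C4-C5 forms between the two methylene ends, the one new bond of the step. N8-C4 drops to a single bond. C7-C5 drops to a single bond. C2-C7 rises to a double bond. What is new in the product `C[C:7]1=[CH:2][N:8](c2ccc([N+](=O)[O-])cc2)[CH2:4][CH2:5]1` is a five-membered ring of N8, C2, C7, C5 and C4, in which N8 and C2 bear no formal charge and the ring's carbon-carbon double bond lies between C2 and C7.

The geometries come from B3LYP-D3(BJ)/def2-SVP; the barriers, electronic energies in the gas phase, count from the reactant at its lowest located minimum.

+0.5 kcal/mol: by so much this step's barrier moves from B3LYP-D3(BJ)/def2-SVP, 7.2 kcal/mol, to ωB97M-V/def2-TZVP, 7.7 kcal/mol.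

Among the 102 steps of its class computed alike the median move is -1.5 kcal/mol; between -1.9 kcal/mol and -0.5 kcal/mol lie eight of ten: this step lies over the upper end of that span.

What carries over to a next step computed alike is the barrier at B3LYP-D3(BJ)/def2-SVP plus the class's median, with an allowance of 1.0 kcal/mol, as an estimate of the barrier at ωB97M-V/def2-TZVP: eight of ten or more of the counted steps lay inside.

This step's own barriers, 7.2 kcal/mol at B3LYP-D3(BJ)/def2-SVP and 7.7 kcal/mol at ωB97M-V/def2-TZVP, differ by 0.5 kcal/mol; once the median is added the distance is 2.0 kcal/mol (the sum: 5.7 kcal/mol): outside the allowance; for this one step adding the median widens the miss.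

The 102 steps counted include this step.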